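The step as drawn is `O[C:2]([CH:4]=[C:1]=[O:3])=[CH2:5]>>O[C@@:2]12[C:1](=[O:3])[C@@H:4]1[CH2:5]2`, with a hydroxyl group on C2 and a ketene carbonyl on the neighbouring C4. This step is classed by the bonds that change in it: two carbon-carbon bonds form and two carbon-carbon double bonds become single bonds; the other members are steps that start from one molecule, taken from a public data set and computed anew, that share this pattern. In the steps of one class the same bonds change and the same ones share an atom; the members have at most 9 non-hydrogen atoms. The reactant is an open chain of four carbon atoms. At one end stands C5, a methylene carbon joined by a double bond to C2. C2 bears the hydroxyl group and is joined by a single bond to C4. C4 bears one hydrogen and is joined by a double bond to C1. C1 is the ketene carbon, with a double bond to O3 and no hydrogen. C2 and C1 are not bonded in the reactant, and C4 lies between them in the chain. C4 and C5 are not bonded either, and C2 lies between them. The new bond C2-C1 forms, and the new bond C4-C5 forms. C2-C5 drops to a single bond, and C4-C1 drops to a single bond. The product `[O:3]=[C:1]1[C@@H:4]2[CH2:5][C@:2]12O` holds two three-membered rings, one of C1, C2 and C4 and one of C2, C4 and C5, and the two rings share the bond between C2 and C4. C2 now bears the hydroxyl group and three ring carbons, C4 its hydrogen and three ring carbons, C1 the carbonyl oxygen and two ring carbons, and C5 two hydrogens and two ring carbons. Both barriers are electronic energies in the gas phase, counted from the minimum at the reactant end of the path, on geometries from B3LYP-D3(BJ)/def2-SVP. -0.2 kcal/mol: by so much this step's barrier moves from B3LYP/def2-SVP, 64.6 kcal/mol, to B3LYP-D3(BJ)/def2-SVP, 64.4 kcal/mol. In its class, 53 steps computed alike, the same change comes to -0.3 kcal/mol in the median and to between -1.6 kcal/mol and +0.1 kcal/mol in eight of ten: this step lies inside that span. A small median move, -0.3 kcal/mol: the allowance is what to mind; for a next step of this class computed alike, add the class's median to its barrier at B3LYP/def2-SVP and allow 1.3 kcal/mol either way for the barrier at B3LYP-D3(BJ)/def2-SVP: eight of ten or more of the counted steps lay inside. This step's own barriers, 64.6 kcal/mol at B3LYP/def2-SVP and 64.4 kcal/mol at B3LYP-D3(BJ)/def2-SVP, differ by 0.2 kcal/mol; once the median is added the distance is 0.1 kcal/mol (the sum: 64.3 kcal/mol): within the allowance. This step belongs to the 53 steps counted.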